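`CC/[CH:9]=[N+:7](/C)[O-:1].FC(F)(F)[CH:8]=[CH2:3]>>CC[C@@H:9]1[N:7](C)[O:1][C@H:8](C(F)(F)F)[CH2:3]1`

`CC/[CH:9]=[N+:7](/C)[O-:1].C[CH:8]=[CH2:3]>>CC[C@@H:9]1[N:7](C)[O:1][C@H:8](C)[CH2:3]1`

The two reactions drawn here belong to one class: read from left to right, each is a 1,3-dipolar cycloaddition of a nitrone to an alkene.

One group is all that separates these two drawings: the trifluoromethyl member carries a trifluoromethyl group on C8 of the alkene, and the methyl member carries a methyl group on that atom. The rest of the drawing is shared. The nitrone is the same molecule in both reactions. Its C9-N7 bond is drawn double, C9 bears an ethyl group and a hydrogen, and N7 bears a methyl group and O1. N7 carries the positive charge and O1 the negative one. In the alkene, the C3-C8 bond is drawn double, with C3 as a bare methylene end and C8 as the carbon with one hydrogen and the changed group.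

Two bonds form in each reaction: C9-C3 and O1-C8. C9-N7 drops to a single bond, and C3-C8 drops to a single bond. No bond breaks outright. That puts the changed group directly on a reacting atom, the carbon that takes up O1. Each product is a neutral ring of five atoms, running O1, N7, C9, C3, C8, and the changed group stays on C8 as a substituent of that ring.

A barrier means, for both members, the height above the separated molecules; every barrier below is an electronic energy at B3LYP-D3(BJ)/def2-SVP; each structure is the one optimised in the gas phase, with the solvent model added by a single-point calculation; a gap is called only where it is larger than 1.0 kcal/mol.

The barriers in the gas phase are 5.7 kcal/mol for the trifluoromethyl member and 8.5 kcal/mol for the methyl member; the gap is 2.8 kcal/mol, and the lower barrier is the trifluoromethyl member's.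

In a conductor-like polarizable continuum model of acetonitrile the calculation gives 7.6 kcal/mol for the trifluoromethyl member and 11.4 kcal/mol for the methyl member: the two lie 3.8 kcal/mol apart, and the trifluoromethyl member has the lower barrier.

The change from the gas phase to the conductor-like model of acetonitrile moves the trifluoromethyl member's barrier by +1.9 kcal/mol and the methyl member's by +2.9 kcal/mol; with its sign, as the methyl member's barrier less the trifluoromethyl member's, the gap reads +2.8 kcal/mol and then +3.8 kcal/mol: a move of 1.0 kcal/mol.

For the 348 pairs counted in this class, which 443 reactions make up, a barrier's move has a median size of 3.1 kcal/mol, a gap's move one of 0.5 kcal/mol, and eight of ten gaps move by no more than 1.0 kcal/mol; 252 of the pairs have a gap that is called in the gas phase: in the conductor-like model of acetonitrile the order is kept in 222 of these, turned round in 2 and too close to call in 28; the class's count takes in this pair too.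

If a further pair of this class is in question, the estimate of the gap in the conductor-like model of acetonitrile is the gap in the gas phase, to within 1.0 kcal/mol in eight cases of ten; against a gap's 0.5 kcal/mol, a barrier's own median move is 3.1 kcal/mol: twice as much or more; these numbers are on the change of medium alone, not on how true the continuum model is.

This pair's gap moves by 1.0 kcal/mol, within the allowance of 1.0 kcal/mol; the pair's order holds: the trifluoromethyl member has the lower barrier in the gas phase and in the conductor-like model of acetonitrile.

How often such an estimate holds was counted on some computed cases of the class; for further cases it may hold less often.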